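Of the bonds to be made and broken in `C[C:4]1=[CH:1][C:6](=O)[C@@:5]1(C)C(F)F>>C/[C:4]([CH:1]=[C:6]=O)=[C:5](/C)C(F)F`, one goes outright: C6-C5 breaks. No pair of atoms that was apart in the reactant ends up joined in the product, so everything else is a change of order between neighbours. C6-C1 rises to a double bond, C4-C5 rises to a double bond, and C1-C4 drops to a single bond.

Start with the reactant as drawn. It is a cyclobutenone: a four-membered ring of C4, C1, C6 and C5. C6 is the carbonyl carbon, C1 carries a hydrogen, and C4 carries a methyl group and is doubly bonded to C1. C5 is the quaternary ring carbon, bearing a methyl group and a difluoromethyl group, and it closes the ring by its bonds to C4 and C6.

Now walk along the atoms. With C6-C5 broken, the ring is open and the same carbons form a chain running C5, C4, C1, C6. C6 holds its oxygen and is doubly bonded to C1 as well, which makes that end of the chain a ketene. C1 holds its hydrogen. C4 and C5 are doubly bonded in the product, and each holds the groups it came with, so the product is a vinylketene. The bookkeeping is easy to check: the reactant has two double bonds, the carbonyl and the ring alkene, and the product has three. C5 is a stereocentre in the ring. In the product that stereocentre is gone, and the alkene has a geometry of its own: the two methyl groups stand on opposite sides of it, and the difluoromethyl group stands on the same side as the methyl group on C4.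

How high is the climb to open this ring?

Each number in a solvent rests on single points at the gas-phase geometries, in electronic energy at B3LYP-D3(BJ)/def2-SVP, and is set against the gas phase; the barrier is counted from the minimum at the reactant end of the path; up to 0.5 kcal/mol counts as about the same. The calculation finds a barrier of 29.4 kcal/mol in the gas phase for the ring opening. For acetonitrile, the conductor-like model raises the barrier by 1.9 kcal/mol; SMD raises it by 2.0 kcal/mol. For toluene, the conductor-like model raises the barrier by 1.1 kcal/mol; SMD raises it by 1.1 kcal/mol. In the conductor-like model the barrier comes out 0.8 kcal/mol higher in acetonitrile than in toluene. Charges are IAO charges. The labelled atoms are the ring atoms of the drawn reactant, C4, C1, C6 and C5; at them C6-C5 breaks, C6-C1 and C4-C5 rise to double bonds, and C1-C4 drops to a single bond. At the transition state the labelled atoms bear 0.22 e more charge, signs aside, than at the reactant end of the path. In every 100 steps computed alike whose labelled atoms bear over 0.10 e more charge, signs aside, at the transition state, acetonitrile in the conductor-like model lowers the barrier in 64, raises it in 15 and leaves it about the same in 21: this step belongs to the 15 with the higher barrier; in SMD acetonitrile raises this step's barrier.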